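For the step `C[C:5]1=[CH:9][C@@H:7](F)[O:3]1>>C[C:5](/[CH:9]=[CH:7]\F)=[O:3]`, which bonds change and how high is the barrier across the settings computed?

C5 carries the methyl group, C7 carries the fluorine and one hydrogen, and C9, which stands between them, carries one hydrogen. O3 is bonded to both C5 and C7, so O3, C5, C9 and C7 make up a four-membered ring. The ring holds one drawn double bond, C5-C9, so C5 is an alkene carbon bearing the ring oxygen and the methyl group, while C7 has four single bonds and is the one stereocentre of `C[C:5]1=[CH:9][C@@H:7](F)[O:3]1`. O3 therefore links two carbons: one on the double bond, and one with the fluorine on it.

The product `C[C:5](=[O:3])/[CH:9]=[CH:7]\F` has no ring. It is an open chain in which O3 stands as a carbonyl oxygen on C5, the methyl group is still on C5, and the fluorine is still on C7 at the end of the chain. Comparing the two sides atom by atom gives the changes. O3-C7 breaks, the one bond lost in the step. O3-C5 rises to a double bond. C9-C7 rises to a double bond. C5-C9 drops to a single bond. Two curved arrows draw this: the pair of O3-C7 moves in between O3 and C5, and the pair of the second bond of C5-C9 moves in between C9 and C7. The stereocentre at C7 is gone in the product, where C7 is an alkene carbon with one hydrogen and the fluorine. As drawn, that fluorine stands cis to C5 across C9-C7.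

Energies are electronic, at B3LYP-D3(BJ)/def2-SVP; the barrier is counted from the minimum at the reactant end of the path; each number in a solvent rests on single points at the gas-phase geometries and is set against the gas phase; 0.5 kcal/mol or less counts as about the same. The calculation gives the ring opening a barrier of 30.7 kcal/mol in the gas phase. The conductor-like model lowers the barrier by 1.4 kcal/mol in acetonitrile and lowers it by 0.8 kcal/mol in toluene. SMD lowers the barrier by 0.9 kcal/mol in acetonitrile and lowers it by 0.3 kcal/mol in toluene: the second counts as about the same as in the gas phase. The conductor-like model and SMD lie within 0.5 kcal/mol of each other in the barrier, for each solvent. The charges are IAO charges. The labelled atoms are O3, C5, C9 and C7 of the ring as drawn: O3-C7 breaks, O3-C5 and C9-C7 rise to double bonds, and C5-C9 drops to a single bond. At the transition state the labelled atoms bear 0.21 e more charge, signs aside, than at the reactant end of the path. In every 100 steps computed alike whose labelled atoms bear over 0.10 e more charge, signs aside, at the transition state, acetonitrile in the conductor-like model lowers the barrier in 64, raises it in 16 and leaves it about the same in 20: this step belongs to the 64 with the lower barrier; in SMD acetonitrile lowers this step's barrier.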